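What sits on the reacting atoms of the two molecules? In `O=C(C(F)(F)F)[C:1]#[N+:8][S-:3]`, C1 bears a trifluoroacetyl group: a carbonyl carbon is bonded directly to C1, and that carbon carries a trifluoromethyl group in turn. C1 has no other substituent, and its remaining bonds all go to N8, in a triple bond. N8 carries a formal positive charge. S3, bonded to N8 alone, carries a formal negative charge and bears no group.

And the partner? In `CC(C)N(C)[C:9]#[N:2]`, C9 bears an amino nitrogen, and that nitrogen carries a methyl group and an isopropyl group. C9 is triple-bonded to N2, which stands at the end of the chain and bears no group. This molecule is drawn with no formal charges.

How do the two combine? The reaction as drawn runs `O=C(C(F)(F)F)[C:1]#[N+:8][S-:3].CC(C)N(C)[C:9]#[N:2]>>CC(C)N(C)[c:9]1[s:3][n:8][c:1](C(=O)C(F)(F)F)[n:2]1`.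

As drawn, from left to right, this step is a 1,3-dipolar cycloaddition of a nitrile sulfide to a nitrile.

Which atoms join? Two bonds form, C1-N2 and S3-C9. C1 and S3, the two ends of the nitrile sulfide, each take one end of the nitrile: C1 joins N2, and S3 joins C9. No bond breaks.

What becomes of the two triple bonds? C1-N8 and N2-C9 each stay between the same two atoms and go down in bond order on the way to the product. N8 forms no new bond to any atom, and it stays bonded to both C1 and S3.

What ring comes out? The product, `CC(C)N(C)[c:9]1[n:2][c:1](C(=O)C(F)(F)F)[n:8][s:3]1`, holds a five-membered ring of two carbons, two nitrogens and one sulfur. Going round from the sulfur, the ring runs S3, N8, C1, N2, C9 and back to S3.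

Where do the groups end up? C1 keeps its trifluoroacetyl group, and C9 keeps its amino nitrogen with the methyl and isopropyl groups, so the two substituents stand on the two ring carbons, with N2 between them. S3 and N8 bear no groups in the ring, and the product is drawn with no formal charge on any atom.

A bond's progress is the share made of its change in Wiberg bond order from end to end of the path; the energies, electronic, in the gas phase, at B3LYP-D3(BJ)/def2-SVP, count from the complex of the two partners.

The step has a barrier of 12.4 kcal/mol and a reaction energy of -49.8 kcal/mol.

The saddle point has C1-N2 at 1.92 Å (bond order 0.38) and S3-C9 at 3.19 Å (bond order 0.09).

On the mean the two forming bonds have come 19% of their way at the saddle point; the 55 steps of its class computed alike show a median of 20%, eight of ten between 17% and 22%: this step lies inside that span.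

Up to a reaction energy of -51.7 kcal/mol, their median, these steps make up the more downhill half, with saddle points at a median of 18%; the other half at 21%: in this class the bonds have come less far at the saddle points of the more downhill steps; this step is of the less downhill half.

Its class beside two others computed alike, in the order of their median reaction energies; each gives that median and the median of how far the bonds have come at the saddle points: this step's own class, 55 steps: -51.7 kcal/mol, 20%; 32 steps of the kind a 1,3-dipolar cycloaddition of a nitrone to a thiocarbonyl group: -15.2 kcal/mol, 34%; 386 steps of the kind a cheletropic loss of carbon monoxide from a cyclic ketone to a diene: +28.9 kcal/mol, 58%.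

A next step of this step's class has 3 points to allow for around the class's median: eight of ten or more of its steps keep within that; less far the more downhill that next step is. For steps of this kind the more reliable ωB97M-V/def2-TZVP puts the reaction energy about 8 kcal/mol lower than B3LYP-D3(BJ)/def2-SVP does, which would make it about -58 kcal/mol for this step. At ωB97M-V/def2-TZVP the median reaction energy for this step's class would be about -60 kcal/mol in place of -51.7 kcal/mol.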